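`C=C/[CH:1]=[N+:2](/C)[O-:5].CC(=O)N[C:8](C)=[CH2:7]`

Keep your eye on a ring of five atoms at the saddle point, C1, N2, O5, C8 and C7, and find them in the reaction as drawn: `C=C/[CH:1]=[N+:2](/C)[O-:5].CC(=O)N[C:8](C)=[CH2:7]>>C=C[C@H:1]1[N:2](C)[O:5][C@@:8](C)(NC(C)=O)[CH2:7]1`. As drawn, from left to right, this step is a 1,3-dipolar cycloaddition of a nitrone to an alkene.

What can you read off the structures alone? On the left, C1 is double-bonded to N2, and C1 also holds a vinyl group. N2 carries a methyl group and the positive formal charge, and O5, bonded to N2, carries the negative one. In the other reactant, C7 is a methylene end, double-bonded to C8, and C8 bears a methyl group and an acetylamino group. Two bonds form, C1-C7 and O5-C8. C1-N2 drops to a single bond, and C7-C8 drops to a single bond. The transition state of this step is endo.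

Where was that saddle point found? The saddle point and the minima on both sides were optimised at B3LYP-D3(BJ)/def2-SVP, and every other level you meet today is a single point on those geometries. Two questions are open. What barrier does each level give for this one saddle point? And how far does each value stand from the value at the geometry's own level?

Energies are given in electronic energy at B3LYP-D3(BJ)/def2-SVP in the gas phase and a barrier is counted from the complex of the two partners, unless something else is named. Start at home, then. For this step the calculation finds a 24.8 kcal/mol barrier in electronic energy above the complex of the two partners at B3LYP-D3(BJ)/def2-SVP in the gas phase. The second number to note down is a reaction energy of -13.1 kcal/mol in electronic energy between the minima at the two ends of the path at B3LYP-D3(BJ)/def2-SVP in the gas phase.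

Now take the other levels, one functional after another. What do you get from B3LYP/6-31G(d)? You get a 29.0 kcal/mol barrier in electronic energy above the complex of the two partners at B3LYP/6-31G(d)//B3LYP-D3(BJ)/def2-SVP in the gas phase, and beside it stands a reaction energy of -13.3 kcal/mol in electronic energy between the minima at the two ends of the path at B3LYP/6-31G(d)//B3LYP-D3(BJ)/def2-SVP in the gas phase. Going from B3LYP-D3(BJ)/def2-SVP to B3LYP/6-31G(d)//B3LYP-D3(BJ)/def2-SVP, in electronic energy in the gas phase, raises the barrier, counted from the complex of the two partners, by 4.2 kcal/mol.

Next, try M06-2X/6-31G(d). There you find a 25.1 kcal/mol barrier in electronic energy above the complex of the two partners at M06-2X/6-31G(d)//B3LYP-D3(BJ)/def2-SVP in the gas phase, along with a reaction energy of -26.1 kcal/mol in electronic energy between the minima at the two ends of the path at M06-2X/6-31G(d)//B3LYP-D3(BJ)/def2-SVP in the gas phase. Going from B3LYP-D3(BJ)/def2-SVP to M06-2X/6-31G(d)//B3LYP-D3(BJ)/def2-SVP, in electronic energy in the gas phase, moves the barrier, counted from the complex of the two partners, by 0.3 kcal/mol: the two values count as about the same.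

Now change only the basis set, to M06-2X/6-311+G(d,p). What comes out? The answer is a 25.9 kcal/mol barrier in electronic energy above the complex of the two partners at M06-2X/6-311+G(d,p)//B3LYP-D3(BJ)/def2-SVP in the gas phase, and the other end of the question is a reaction energy of -23.2 kcal/mol in electronic energy between the minima at the two ends of the path at M06-2X/6-311+G(d,p)//B3LYP-D3(BJ)/def2-SVP in the gas phase. Going from B3LYP-D3(BJ)/def2-SVP to M06-2X/6-311+G(d,p)//B3LYP-D3(BJ)/def2-SVP, in electronic energy in the gas phase, raises the barrier, counted from the complex of the two partners, by 1.1 kcal/mol.

One pair remains, and it opens with ωB97X-D/def2-SVP. Here you have a 26.1 kcal/mol barrier in electronic energy above the complex of the two partners at ωB97X-D/def2-SVP//B3LYP-D3(BJ)/def2-SVP in the gas phase, paired with a reaction energy of -21.8 kcal/mol in electronic energy between the minima at the two ends of the path at ωB97X-D/def2-SVP//B3LYP-D3(BJ)/def2-SVP in the gas phase. Going from B3LYP-D3(BJ)/def2-SVP to ωB97X-D/def2-SVP//B3LYP-D3(BJ)/def2-SVP, in electronic energy in the gas phase, raises the barrier, counted from the complex of the two partners, by 1.3 kcal/mol.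

And with ωB97X-D/def2-TZVP, the basis set again being the one change? You are looking at a 28.8 kcal/mol barrier in electronic energy above the complex of the two partners at ωB97X-D/def2-TZVP//B3LYP-D3(BJ)/def2-SVP in the gas phase, paired with a reaction energy of -19.1 kcal/mol in electronic energy between the minima at the two ends of the path at ωB97X-D/def2-TZVP//B3LYP-D3(BJ)/def2-SVP in the gas phase. Going from B3LYP-D3(BJ)/def2-SVP to ωB97X-D/def2-TZVP//B3LYP-D3(BJ)/def2-SVP, in electronic energy in the gas phase, raises the barrier, counted from the complex of the two partners, by 4.0 kcal/mol. Endo and exo go by the alkene's methyl group here, and not by its amide group.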